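Here is the step, `C[S@+:8]([CH2:3][CH:7]=[CH2:9])[CH-:4]c1cccc(F)c1>>C[S:8][C@@H:4](c1cccc(F)c1)[CH2:9][CH:7]=[CH2:3]`: how high is its barrier, and what does its transition state look like?

Seeing only these structures, the forecaster thought of C4 as a carbanionic centre stabilised by the fluorinated ring and the positive sulfur S8. The step drawn here, read from left to right, is a [2,3]-sigmatropic rearrangement of an allylic sulfonium or ammonium ylide.

Let us read the drawing atom by atom before we go on. S8 carries a methyl group, the allyl chain through C3, and C4. C4 bears a hydrogen and the ring with its meta fluorine. The chain runs from C3 through C7 to C9, and the double bond lies between C7 and C9. On the right-hand side the sulfur stays bonded to C4. C9-C4 forms and C3-S8 breaks. C9-C7 drops to a single bond and C7-C3 rises to a double bond.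

Now follow the forecaster's reasoning from there. The forecaster reasoned that the step would be highly exothermic, since a charge-separated ylide would go to a neutral sulfide. It concluded that the transition state should be early. The forecaster judged that the fluorinated ring would stabilise the carbanion and raise the barrier slightly. It expected that effect to be small. The forecaster guessed a definite height for the barrier above the ylide minimum. The forecaster reasoned that C3-S8 should be stretched well beyond its normal length because bonds to sulfur would be long and soft. It expected C9-C4 to be still long as well, since bond making to a delocalised carbanion would lag slightly behind bond breaking.

With that in mind, we can turn to the calculation, and I will take one question at a time. Unless something else is named, an energy here is an electronic energy at ωB97M-V/def2-TZVP on geometries from B3LYP-D3(BJ)/def2-SVP in the gas phase, and a barrier is counted from the reactant at its lowest located minimum. Start with the overall balance of the step: the calculation gives a reaction energy of -50.6 kcal/mol in electronic energy between the separate, relaxed molecules of the two sides at ωB97M-V/def2-TZVP//B3LYP-D3(BJ)/def2-SVP in the gas phase. The climb out of the ylide comes next, as a 7.7 kcal/mol barrier in electronic energy above the reactant at its lowest located minimum at ωB97M-V/def2-TZVP//B3LYP-D3(BJ)/def2-SVP in the gas phase. The blind forecast of 14.0 kcal/mol for the barrier in electronic energy above the reactant at its lowest located minimum at ωB97M-V/def2-TZVP//B3LYP-D3(BJ)/def2-SVP in the gas phase came out 6.3 kcal/mol too high.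

Now look at the saddle point itself, which has a single imaginary frequency of 165i cm-1. Of the stretching of the two forming and breaking bonds in the imaginary mode, C9-C4 makes up 51%, and of the stretching of the two forming and breaking bonds in the imaginary mode, C3-S8 makes up 49%. On the sulfur side, the path opens with a C3-S8 distance of 1.91 Å at the reactant end of the path and reaches a C3-S8 distance of 2.27 Å at the transition state. The forecast of 2.45 Å for C3-S8 came out 0.18 Å too long. For the new carbon-carbon bond, the optimised structure has a C9-C4 distance of 2.85 Å. The forecast of 2.25 Å for C9-C4 came out 0.60 Å too short.

Distances are one measure, and bonding is another. The bond orders are of Wiberg's kind, in the IAO basis and the charges are IAO charges, at B3LYP-D3(BJ)/def2-SVP. The two bonds that form and break show a bond order of 0.15 for C9-C4 at the transition state and a bond order of 0.44 for C3-S8. Along the allyl chain the same point has a bond order of 1.27 for C7-C3 and a bond order of 1.73 for C9-C7. Sulfur carries 0.71 e on S8 at the reactant end of the path and 0.53 e on S8 at the transition state. Its carbon neighbour in the new bond carries -0.57 e on C4 at the reactant end of the path and -0.45 e on C4 at the transition state.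

That leaves the question of how far the step has come. C9-C4 has made 15% of its change in bond order, and C3-S8 has made 43% of its change in bond order. On average the two forming and breaking bonds stand at 29% of their change in bond order. The calculation also assigns the step a synchronicity of 0.51 at the transition state. At the transition state, C3-S8 is further along than C9-C4. The blind forecast that the transition state would be early holds: the transition state is early.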